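The question: which bonds change in `O=[C:3]1[O:1][CH2:7][C@H:8]1OC(F)(F)F>>O=[C:3]=[CH:8]OC(F)(F)F.[O:1]=[CH2:7]`, and what barrier does the calculation give for this step? Two bonds have to break, C8-C7 and O1-C3, and two bonds already present have to be made up to double bonds: C8-C3 rises to a double bond and C7-O1 rises to a double bond. As drawn, from left to right, this step is a [2+2] cycloreversion of a beta-lactone to a ketene and a carbonyl compound. The reactant, `O=[C:3]1[O:1][CH2:7][C@H:8]1OC(F)(F)F`, is a four-membered ring of C3, O1, C7 and C8. The two bonds that break share no atom, and neither do the two that gain order. C3 is the carbonyl carbon of the ring: it bears a doubly bonded oxygen atom outside the ring and is joined to the ring oxygen O1, which makes the ring a cyclic ester. C7 is a methylene carbon with two hydrogen atoms, lying between O1 and C8. C8 is the stereocentre of the molecule: it bears one hydrogen atom and a trifluoromethoxy group, attached through the group's oxygen atom, whose carbon carries three fluorine atoms. No atom carries a formal charge on either side as drawn, and one molecule on the left gives two on the right. The ring opens into two pieces, one with C3 and C8, the other with O1 and C7. In the ketene `O=[C:3]=[CH:8]OC(F)(F)F`, C3 now bears two double bonds, one to its oxygen atom and one to C8, and C8 bears its hydrogen atom and the trifluoromethoxy group. In the second product, formaldehyde, `[O:1]=[CH2:7]`, O1 is doubly bonded to C7, which bears its two hydrogen atoms. Both barriers are electronic energies in the gas phase, counted from the reactant at its lowest located minimum, on geometries from B3LYP-D3(BJ)/def2-SVP. This step's barrier reads 54.3 kcal/mol at B3LYP-D3(BJ)/def2-SVP and 51.2 kcal/mol at B3LYP-D3(BJ)/def2-TZVP, a move by -3.1 kcal/mol. The class's own record, 164 steps computed alike: a median move of -2.8 kcal/mol, eight of ten from -3.6 kcal/mol to -2.3 kcal/mol: this step lies inside that span. Add the class's median to a barrier at B3LYP-D3(BJ)/def2-SVP: in eight of ten or more of these steps the sum lay within 0.8 kcal/mol of the barrier at B3LYP-D3(BJ)/def2-TZVP; on a next step of the class allow for as much. On this step itself 54.3 kcal/mol with the median added gives 51.5 kcal/mol, 0.3 kcal/mol from the 51.2 kcal/mol at B3LYP-D3(BJ)/def2-TZVP: within that allowance; without the median added the miss is 3.1 kcal/mol; this step is itself among the 164 steps counted. On the same geometries the more reliable ωB97M-V/def2-TZVP gives this step a barrier of 58.8 kcal/mol.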